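Notes to self on `C/[C:7](C#N)=[CH:2]/[N:5](O)[OH:4]>>C[C@@H:7](C#N)/[CH:2]=[N+:5](/O)[O-:4]`. Start with what sits where in the reactant `C/[C:7](C#N)=[CH:2]/[N:5](O)[OH:4]`. C7 carries a methyl group and a cyano group and is double-bonded to C2. C2 has one hydrogen and is bonded to N5. N5 bears two hydroxyl groups; one of them is O4 with H4 on it. In the product `C[C@@H:7](C#N)/[CH:2]=[N+:5](/O)[O-:4]`, the former H4 sits on C7, O4 is drawn with a negative formal charge and N5 with a positive one.

The bookkeeping from the drawings: O4-H4 breaks and C7-H4 forms. C7-C2 drops to a single bond, and N5-C2 rises to a double bond. The hydrogen moves from one end of the chain O4, N5, C2, C7 to the other end. At the saddle point the reacting atoms H4, O4, N5, C2 and C7 form a ring of five atoms.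

Open questions. How high is the barrier for this hydrogen shift? What is the energy of the product end against the reactant end? How far does each number move when the level is changed while the geometries are kept?

Convention for everything below: the level is B3LYP-D3(BJ)/def2-SVP in the gas phase and the energies are given in electronic energy, unless something else is named; a barrier is counted from the minimum at the reactant end of the path.

At the geometry's own level, the calculation finds a barrier in electronic energy above the minimum at the reactant end of the path at B3LYP-D3(BJ)/def2-SVP in the gas phase that comes to 32.8 kcal/mol. The step comes with a reaction energy of -7.1 kcal/mol in electronic energy between the minima at the two ends of the path at B3LYP-D3(BJ)/def2-SVP in the gas phase.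

Next level by name, a single point on those geometries. This yields a barrier in electronic energy above the minimum at the reactant end of the path at B3LYP/def2-SVP//B3LYP-D3(BJ)/def2-SVP in the gas phase that comes to 33.1 kcal/mol. As for the shift, set against B3LYP-D3(BJ)/def2-SVP, B3LYP/def2-SVP//B3LYP-D3(BJ)/def2-SVP moves the barrier, counted from the minimum at the reactant end of the path, by 0.3 kcal/mol, which counts as about the same, both in electronic energy in the gas phase. Alongside the barrier stands a reaction energy of -7.3 kcal/mol in electronic energy between the minima at the two ends of the path at B3LYP/def2-SVP//B3LYP-D3(BJ)/def2-SVP in the gas phase.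

Then the third level, again single points. Computed here is a barrier in electronic energy above the minimum at the reactant end of the path at ωB97M-V/def2-TZVP//B3LYP-D3(BJ)/def2-SVP in the gas phase that comes to 35.4 kcal/mol. For the two ends of the path I note a reaction energy of -5.5 kcal/mol in electronic energy between the minima at the two ends of the path at ωB97M-V/def2-TZVP//B3LYP-D3(BJ)/def2-SVP in the gas phase. On the shift, set against B3LYP-D3(BJ)/def2-SVP, ωB97M-V/def2-TZVP//B3LYP-D3(BJ)/def2-SVP raises the barrier, counted from the minimum at the reactant end of the path, by 2.6 kcal/mol, both in electronic energy in the gas phase.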